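Two bonds have to be made in `O=C1CC[N+:7](=[CH2:8])[N-:2]1.CC(=O)O[CH:1]=[CH2:3]>>CC(=O)O[C@H:1]1[CH2:8][N:7]2CCC(=O)[N:2]2[CH2:3]1`: C8-C1 and N2-C3. As drawn, from left to right, this step is a 1,3-dipolar cycloaddition of an azomethine imine to an alkene. What goes is a double bond at two places: C8-N7 drops to a single bond, and C1-C3 drops to a single bond.

Take nothing on trust: read the atoms. The ring `[CH2:8]=[N+:7]1CCC(=O)[N-:2]1` has five members, two of them neighbouring nitrogen atoms. N7 carries the positive charge and the double bond to the methylene carbon C8. N2 carries the negative charge and stands next to the ring carbonyl. The alkene `[CH2:3]=[CH:1]OC(C)=O` has two different ends: C1 bears the acetoxy group through its oxygen, and C3 is a bare methylene end. The drawing pairs C8 with C1, the carbon bearing the acetoxy group, and N2 with C3, the methylene end. The product `CC(=O)O[C@H:1]1[CH2:8][N:7]2CCC(=O)[N:2]2[CH2:3]1` is drawn with two five-membered rings that share a nitrogen-nitrogen bond. The walk around the new ring runs C1, C8, N7, N2, C3 and back to C1.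

A drawing is a claim about connections alone; energies and distances have to come from the calculation. Before trusting any figure, fix its terms: unless the sentence names something else, read every energy as electronic energy at B3LYP-D3(BJ)/def2-SVP in the gas phase and every barrier as measured from the complex of the two partners. The charges are IAO charges and the bond orders are of Wiberg's kind, in the IAO basis.

What do C8-C1 and N2-C3 measure near the start? 1% into the stretch of the path in which the bonds change, the electronic energy at B3LYP-D3(BJ)/def2-SVP in the gas phase stands at 6.3 kcal/mol above the complex of the two partners; C8-C1 is 2.77 Å long (bond order 0.05), N2-C3 is 2.65 Å long (0.05).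

That is one point of the path, and a sceptic wants the summit as well. Where does the transition state lie? The transition state lies at 47% of the stretch of the path in which the bonds change. Its shape is endo. How high does it stand? In the calculation the climb comes to a 16.3 kcal/mol barrier at B3LYP-D3(BJ)/def2-SVP in the gas phase, in electronic energy, above the complex of the two partners. Beside that stands an 18.8 kcal/mol barrier at ωB97M-V/def2-TZVP//B3LYP-D3(BJ)/def2-SVP in the gas phase, in electronic energy, above the complex of the two partners. And how far have the two forming bonds come at that point? The two forming bonds have made 37% of their change in bond order at the transition state, on average: by that measure (under 40% early, over 60% late) it is early; where it lies on the way, in per cent of the stretch, is another measure. The path has a single stage.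

Back to the atoms, then: C8 and C1 on one side, N2 and C3 on the other. What has become of C8-C1 and N2-C3 further on? 75% into the stretch of the path in which the bonds change, the electronic energy at B3LYP-D3(BJ)/def2-SVP in the gas phase stands at 1.7 kcal/mol above the complex of the two partners; C8-C1 is 1.74 Å long (bond order 0.83), N2-C3 is 1.95 Å long (0.68). From the point at 75% of that stretch the energy has 33.8 kcal/mol yet to fall to the minimum at the product end of the path. The calculation gives a reaction energy of -32.1 kcal/mol at B3LYP-D3(BJ)/def2-SVP in the gas phase, in electronic energy, between the minima at the two ends of the path.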